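`C[SiH:2](C)[O:4]/[C:8](C(F)(F)F)=[CH:1]\[C:3](C(F)F)=[O:6]`

A silicon with two methyl groups and one hydrogen sits on O4, a trifluoromethyl group on C8 and a difluoromethyl group on C3, in the step drawn as `C[SiH:2](C)[O:4]/[C:8](C(F)(F)F)=[CH:1]\[C:3](C(F)F)=[O:6]>>C[SiH:2](C)[O:6]/[C:3](C(F)F)=[CH:1]\[C:8](C(F)(F)F)=[O:4]`. On the left, C3 is the carbonyl carbon with O6 and C1, with its single hydrogen, links C3 to C8. On the right, silicon sits on O6 and C8 is the carbonyl carbon with O4. Between the two sides, O6-Si2 forms and O4-Si2 breaks. C3-C1 rises to a double bond, C8-O4 rises to a double bond, O6-C3 drops to a single bond and C1-C8 drops to a single bond. The step drawn here, read from left to right, is a 1,5-shift of a silyl group between the two oxygens of a silyl enol ether of a 1,3-dicarbonyl compound.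

The forecaster pictured silicon bridging the two oxygens in a cyclic arrangement with a fifth ligand on silicon. It reasoned that the negative charge would spread over the oxygen-carbon-carbon-carbon-oxygen unit. The forecaster reasoned that no bond would be fully broken before its replacement was partly made. It expected the cost to come from slight distortion of the planar enone and from silicon taking up that fifth ligand. From these costs it guessed a value for the barrier. For the two ends, the forecaster argued that a trifluoromethyl group next to a carbonyl would be destabilising through electron withdrawal and dipole repulsion. It expected the milder difluoromethyl group to sit more gently at the carbonyl carbon. It concluded that the product would lie slightly above the reactant.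

How high is the step? For the energies, what follows is electronic energy at ωB97M-V/def2-TZVP on geometries from B3LYP-D3(BJ)/def2-SVP in the gas phase wherever nothing else is named, with each barrier counted from the reactant at its lowest located minimum. The calculation puts the saddle point at a barrier in electronic energy above the reactant at its lowest located minimum at ωB97M-V/def2-TZVP//B3LYP-D3(BJ)/def2-SVP in the gas phase that comes to 11.7 kcal/mol. The blind forecast of 22.0 kcal/mol for the barrier in electronic energy above the reactant at its lowest located minimum at ωB97M-V/def2-TZVP//B3LYP-D3(BJ)/def2-SVP in the gas phase came out 10.3 kcal/mol too high.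

The first correction concerns vibration, and with it comes a barrier in electronic energy with zero-point energy above the reactant at its lowest located minimum at ωB97M-V/def2-TZVP//B3LYP-D3(BJ)/def2-SVP in the gas phase that comes to 11.7 kcal/mol. The enthalpy of activation is the enthalpy difference between the saddle point and the reactant, which holds the electronic energy, the zero-point energy, the thermal energy of motion and the pressure-volume term. The next rung is a barrier in enthalpy above the reactant at its lowest located minimum at ωB97M-V/def2-TZVP//B3LYP-D3(BJ)/def2-SVP in the gas phase that comes to 11.0 kcal/mol. Beyond it stands a barrier in free energy (harmonic, 1 atm) above the reactant at its lowest located minimum at ωB97M-V/def2-TZVP//B3LYP-D3(BJ)/def2-SVP in the gas phase that comes to 13.0 kcal/mol. The treatment of the low modes brings a barrier in free energy (low modes after Grimme, 1 atm) above the reactant at its lowest located minimum at ωB97M-V/def2-TZVP//B3LYP-D3(BJ)/def2-SVP in the gas phase that comes to 12.6 kcal/mol. The standard state then enters, with a barrier in free energy (harmonic, 1 M) above the reactant at its lowest located minimum at ωB97M-V/def2-TZVP//B3LYP-D3(BJ)/def2-SVP in the gas phase that comes to 13.0 kcal/mol and a barrier in free energy (low modes after Grimme, 1 M) above the reactant at its lowest located minimum at ωB97M-V/def2-TZVP//B3LYP-D3(BJ)/def2-SVP in the gas phase that comes to 12.6 kcal/mol.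

Now the level of theory: on the geometries optimised at B3LYP-D3(BJ)/def2-SVP, the saddle point's and those of the minima on both sides, the barrier in electronic energy above the reactant at its lowest located minimum in the gas phase comes to 11.0 kcal/mol at B3LYP-D3(BJ)/def2-SVP, 10.8 kcal/mol at B3LYP-D3(BJ)/6-31G(d), 13.6 kcal/mol at ωB97X-D/6-311+G(d,p), 11.9 kcal/mol at ωB97X-D/def2-SVP and 11.7 kcal/mol at ωB97M-V/def2-TZVP. Measured from the geometry's own level, going from B3LYP-D3(BJ)/def2-SVP to B3LYP-D3(BJ)/6-31G(d)//B3LYP-D3(BJ)/def2-SVP, in electronic energy in the gas phase, moves the barrier, counted from the reactant at its lowest located minimum, by 0.2 kcal/mol, which counts as about the same. The second comparison runs the same way: going from B3LYP-D3(BJ)/def2-SVP to ωB97X-D/def2-SVP//B3LYP-D3(BJ)/def2-SVP, in electronic energy in the gas phase, moves the barrier, counted from the reactant at its lowest located minimum, by 0.8 kcal/mol, which counts as about the same. A third completes the set: going from B3LYP-D3(BJ)/def2-SVP to ωB97X-D/6-311+G(d,p)//B3LYP-D3(BJ)/def2-SVP, in electronic energy in the gas phase, raises the barrier, counted from the reactant at its lowest located minimum, by 2.5 kcal/mol.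

The step ends at a reaction energy in electronic energy between the minima at the two ends of the path at ωB97M-V/def2-TZVP//B3LYP-D3(BJ)/def2-SVP in the gas phase that comes to 0.8 kcal/mol. The path also carries a reaction energy in electronic energy between the minima at the two ends of the path at B3LYP-D3(BJ)/def2-SVP in the gas phase that comes to -0.1 kcal/mol. The two sides apart show a reaction energy in electronic energy between the separate, relaxed molecules of the two sides at ωB97M-V/def2-TZVP//B3LYP-D3(BJ)/def2-SVP in the gas phase that comes to 0.0 kcal/mol. The blind forecast of 1.0 kcal/mol for the reaction energy in electronic energy between the separate, relaxed molecules of the two sides at ωB97M-V/def2-TZVP//B3LYP-D3(BJ)/def2-SVP in the gas phase came out 1.0 kcal/mol too high, which counts as a hit.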